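The difluoromethyl member is drawn as `FC(F)[N+:1]([BH3-:6])=[CH2:8]>>FC(F)[N:1]([BH2:6])[CH3:8]`, and the 4-methoxyphenyl member as `COc1ccc([N+:1]([BH3-:6])=[CH2:8])cc1>>COc1ccc([N:1]([BH2:6])[CH3:8])cc1`. The two reactions shown share their class: either one, taken from left to right as drawn, is a hydride shift from boron to carbon in the Lewis adduct of a borane and an imine.

The working part is the same in both members. On the left-hand side a nitrogen, N1, holds a boron, B6, by a single bond and a methylene carbon, C8, by a double bond. B6 carries three hydrogens, one of them named H6. N1 is drawn with a positive formal charge and B6 with a negative one. On the right-hand side both formal charges are gone, B6 carries two hydrogens and C8 is a methyl carbon. The right-hand side has a new bond, H6-C8; B6-H6 is lost, and C8-N1 drops to a single bond. The one group that differs is the third substituent on N1. It stands there on both sides of each reaction, directly on an atom whose bonds change and next to B6 and C8. In the difluoromethyl member it is a carbon bearing two fluorines and one hydrogen. In the 4-methoxyphenyl member it is a benzene ring joined to N1 through one ring carbon; the methoxy group stands para to that carbon, further off from N1, B6 and C8.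

Both reaction energies are defined alike: the difference between the reactant and the product, each at its lowest located minimum, with the left-hand side subtracted; neither the kind of energy nor the level changes: each number is an electronic reaction energy at B3LYP-D3(BJ)/def2-SVP; the four numbers rest on the structures optimised in the gas phase; two reaction energies within 1.0 kcal/mol of each other are too close to call; otherwise the more negative one is named as the lower. The reaction energies in the gas phase are -38.8 kcal/mol (the difluoromethyl member) and -30.4 kcal/mol (the 4-methoxyphenyl member), so that the difluoromethyl member lies 8.4 kcal/mol lower. In a conductor-like polarizable continuum model of toluene, -35.6 kcal/mol is computed as the reaction energy of the difluoromethyl member, -27.2 kcal/mol as that of the 4-methoxyphenyl member, so that the difluoromethyl member lies 8.4 kcal/mol lower. Run the 4-methoxyphenyl member's reaction forwards and the difluoromethyl member's backwards, on paper: the energy of that exchange is the 4-methoxyphenyl member's reaction energy less the difluoromethyl member's. As the medium changes, the difluoromethyl member's reaction energy shifts by +3.2 kcal/mol, the 4-methoxyphenyl member's by +3.2 kcal/mol: the difference stays at +8.4 kcal/mol, the same to the tenth. From 80 reactions of this class 115 pairs were formed and counted: this change of medium shifts a reaction energy by 3.0 kcal/mol and the difference within a pair by 0.4 kcal/mol, median sizes; in eight pairs out of ten the difference changes by at most 0.6 kcal/mol; ranking is possible in the gas phase for 79 pairs: in the conductor-like model of toluene the ranking comes out the same in 72, opposite in none, too close to call in 7; that count includes this pair. Looking ahead to the next pair of this class, the difference in the gas phase is kept as the estimate in the conductor-like model of toluene, with 0.6 kcal/mol either way covering eight cases out of ten; of the 79 ranked pairs the ranking survives in 72; the 0.4 kcal/mol of a difference compares with 3.0 kcal/mol for a reaction energy on its own: at least double; what is measured is the change of medium, not the error of the continuum model. In this pair the difference is the same to the tenth at both settings, within the rule's 0.6 kcal/mol; and the difluoromethyl member keeps the lower reaction energy from the gas phase to the conductor-like model of toluene.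

How often such an estimate holds was counted on some computed cases of the class; for further cases it may hold less often.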